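`C=[CH:7][N:5](C)C/[CH:2]=[N:1]/C`

How far, and which way, is the barrier of the step below corrected, and what margin belongs on a further step of its class?

The ring of atoms in which the bonds change holds four atoms at the saddle point, N5, C2, N1 and C7, in the step `C=[CH:7][N:5](C)C/[CH:2]=[N:1]/C>>C=[CH:7][N:1](C)[C@H:2]1C[N:5]1C`. What changes in this step is this: two carbon-nitrogen bonds form, a carbon-nitrogen bond breaks and a carbon-nitrogen double bond becomes a single bond; the class of this step holds steps that start from one molecule, taken from a public data set and computed anew, that share one pattern of such changes with it. Membership goes by the changing bonds and by which of them share an atom, not by what else the molecule bears; the largest member has 10 non-hydrogen atoms.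

The reactant is an open chain with two nitrogen atoms. N5 is a tertiary amine nitrogen that bears a methyl group, a vinyl group and a methylene group. C7 is the inner carbon of that vinyl group, with one hydrogen and a terminal methylene end. The methylene group on N5 links it to C2, the imine carbon, which carries one hydrogen. C2 is double-bonded to N1, and N1 bears a methyl group. In the step, N5-C2 forms, N5-C7 breaks, C7-N1 forms and C2-N1 drops to a single bond. New in the product is a three-membered ring of N5, C2 and the methylene carbon. N5 now bears its methyl group and two ring bonds, C2 is a stereocentre bearing one hydrogen and N1, and N1 is a tertiary amine nitrogen bearing the vinyl group, its methyl group and C2.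

Both barriers count from the minimum at the reactant end of the path, at B3LYP-D3(BJ)/def2-SVP in the gas phase, with geometries and harmonic frequencies of that level; in this class one molecule passes through the saddle point. To the electronic barrier is added the change in zero-point energy, the energy that a molecule's vibrations keep even at absolute zero. This step has an electronic barrier of 85.2 kcal/mol; with zero-point energy it stands at 83.1 kcal/mol: a correction of -2.1 kcal/mol. Four in five of 97 counted steps of the class show a correction from -3.4 kcal/mol to -1.0 kcal/mol, median -1.9 kcal/mol; this step's correction lies inside that range. Taking 1.9 kcal/mol off the electronic barrier of each of these steps gave the one with zero-point energy to within 1.5 kcal/mol in at least four cases in five: the margin to keep. Here: 85.2 kcal/mol less 1.9 kcal/mol leaves 83.3 kcal/mol, against 83.1 kcal/mol computed: 0.2 kcal/mol apart, inside the margin.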